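Start with what sits on the reacting carbons. The diene `c1coc(/[CH:9]=[CH:4]/[CH:8]=[CH2:7])c1` is a butadiene chain, C9 to C4 to C8 to C7, with a furan ring attached to C9 and a bare methylene end at C7. Its partner `O=C[CH:3]=[CH2:1]` is an alkene, C1-C3, with an aldehyde group on C3 and a methylene end at C1. In the product `O=C[C@@H:3]1[C@@H:9](c2ccco2)[CH:4]=[CH:8][CH2:7][CH2:1]1` the furan-bearing carbon C9 is joined to the aldehyde-bearing carbon C3, and the two methylene ends are joined to each other.

Two bonds form: C7-C1 is a new bond, and C9-C3 is a new bond. C7-C8 drops to a single bond, C4-C9 drops to a single bond, C1-C3 drops to a single bond, and C8-C4 rises to a double bond. The product is a cyclohexene carrying the two groups on neighbouring carbons. At the saddle point the reacting atoms form a ring of six atoms; the approach is exo and the diene is s-cis. The geometries of the saddle point and of the minima on both sides were optimised at B3LYP-D3(BJ)/def2-SVP; each further level is a single point on them.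

How high is the climb, and how far does the number depend on the level that is named with it? A word on conventions comes before any energy: what follows is electronic energy at B3LYP-D3(BJ)/def2-SVP in the gas phase wherever nothing else is named, with each barrier counted from the separated molecules.

For this step, keeping the structures of the saddle point and of the minima on both sides as B3LYP-D3(BJ)/def2-SVP gave them, the barrier in electronic energy above the separated molecules in the gas phase is 8.2 kcal/mol at B3LYP-D3(BJ)/def2-SVP, 17.4 kcal/mol at B3LYP/def2-SVP, 7.5 kcal/mol at B3LYP-D3(BJ)/6-31G(d), 13.3 kcal/mol at M06-2X/6-311+G(d,p), 11.4 kcal/mol at M06-2X/6-31G(d) and 14.3 kcal/mol at ωB97X-D/6-311+G(d,p).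

What does the product side look like? At the geometry's own level the calculation finds a reaction energy in electronic energy between the separate, relaxed molecules of the two sides at B3LYP-D3(BJ)/def2-SVP in the gas phase that comes to -37.7 kcal/mol. The second entry is a reaction energy in electronic energy between the separate, relaxed molecules of the two sides at B3LYP/def2-SVP//B3LYP-D3(BJ)/def2-SVP in the gas phase that comes to -28.0 kcal/mol. The third single point has a reaction energy in electronic energy between the separate, relaxed molecules of the two sides at B3LYP-D3(BJ)/6-31G(d)//B3LYP-D3(BJ)/def2-SVP in the gas phase that comes to -37.2 kcal/mol. Next comes a reaction energy in electronic energy between the separate, relaxed molecules of the two sides at M06-2X/6-31G(d)//B3LYP-D3(BJ)/def2-SVP in the gas phase that comes to -45.1 kcal/mol, and then a reaction energy in electronic energy between the separate, relaxed molecules of the two sides at M06-2X/6-311+G(d,p)//B3LYP-D3(BJ)/def2-SVP in the gas phase that comes to -41.0 kcal/mol. The remaining single point yields a reaction energy in electronic energy between the separate, relaxed molecules of the two sides at ωB97X-D/6-311+G(d,p)//B3LYP-D3(BJ)/def2-SVP in the gas phase that comes to -41.9 kcal/mol.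

Now the barrier differences against the geometry's own level, in the same order. As for the dispersion term, at B3LYP-D3(BJ)/def2-SVP, in electronic energy, the D3(BJ) dispersion term lowers the barrier, counted from the separated molecules, by 9.2 kcal/mol. On the change of basis set, going from B3LYP-D3(BJ)/def2-SVP to B3LYP-D3(BJ)/6-31G(d)//B3LYP-D3(BJ)/def2-SVP, in electronic energy in the gas phase, moves the barrier, counted from the separated molecules, by 0.8 kcal/mol, which counts as about the same. Going from B3LYP-D3(BJ)/def2-SVP to M06-2X/6-31G(d)//B3LYP-D3(BJ)/def2-SVP, in electronic energy in the gas phase, raises the barrier, counted from the separated molecules, by 3.1 kcal/mol. Going from B3LYP-D3(BJ)/def2-SVP to M06-2X/6-311+G(d,p)//B3LYP-D3(BJ)/def2-SVP, in electronic energy in the gas phase, raises the barrier, counted from the separated molecules, by 5.1 kcal/mol. Going from B3LYP-D3(BJ)/def2-SVP to ωB97X-D/6-311+G(d,p)//B3LYP-D3(BJ)/def2-SVP, in electronic energy in the gas phase, raises the barrier, counted from the separated molecules, by 6.0 kcal/mol.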